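Student: How high is the barrier for opening this ethynyl pyrazole to the isocyanide chain, and how close does a guess made from the structures alone come?

Start with what the forecaster could see, and what it could see nothing of. It had the two drawn structures, the reactant `C#C[c:4]1c[nH][n:8][cH:2]1` and the product `C#C/[CH:4]=C/N[N+:8]#[C-:2]`, the list of bonds that change, and the method to be used. It had no energy, no length and no bond order from the calculation.

The drawings themselves tell a plain story. The reactant is a five-membered ring with two neighbouring nitrogen atoms, and C4 carries the ethynyl group. C2 sits between C4 and N8 and holds H2. In the product the ring is gone. C2-H2 breaks, C4-H2 forms, and C4-C2 breaks. C2 is then bonded to N8 alone, as the terminal carbon of an isocyanide group, and C4 is a vinylic carbon with the former H2 and the ethynyl group on it. H2, C2 and C4 make up a ring of three atoms at the transition state.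

From this the forecaster reasoned toward a costly step. It reasoned that the cyclic delocalization of the ring would be lost along the way. It expected a further cost from the ring bond between two carbon atoms that has to be cut. The forecaster pictured H2 bridging C2 and C4 in a three-centre arrangement, with both partial bonds expected to be weak. It thought that the ethynyl group and the nitrogen lone pairs would give little help. On the barrier, the forecaster concluded that it should lie where unimolecular fragmentations of such rings lie.

For the geometry, the forecaster expected H2 to stand somewhat closer to C2 than to C4. It reasoned that both distances should be stretched beyond an ordinary bond between carbon and hydrogen, because the gap between C2 and C4 would already be wide when H2 crosses. For the position, the forecaster judged the isocyanide to be a high-energy group, so it expected the product to lie above the reactant. It concluded that the transition state should therefore be late.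

Now the calculation, geometry to begin with. The reactant has C2-H2 at 1.09 Å at the reactant end of the path and C4-C2 at 1.43 Å. At the saddle point the calculation gives 1.60 Å for C4-H2 and 1.13 Å for C2-H2 and 2.10 Å for C4-C2 at the transition state. To ask how far each bond has changed we need a convention: charges are IAO charges and bond orders are Wiberg bond orders in the IAO basis, at B3LYP-D3(BJ)/def2-SVP. With that in hand, C4-C2 has covered 48% of the way to its product bond order at the transition state, while C2-H2 has covered 20% of the way to its product bond order. For the new bond to hydrogen, C4-H2 has covered 17% of the way to its product bond order. Over the whole set, on average the three forming and breaking bonds stand at 28% of their change in bond order. The bond from C2 to nitrogen is also worth a look, and the calculation gives an N8-C2 bond order of 1.98.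

Then the energies, again with a convention: the level is M06-2X/def2-TZVP//B3LYP-D3(BJ)/def2-SVP in the gas phase and the energies are given in electronic energy, unless something else is named; a barrier is counted from the minimum at the reactant end of the path. The calculation gives a 103.9 kcal/mol barrier in electronic energy above the minimum at the reactant end of the path at M06-2X/def2-TZVP//B3LYP-D3(BJ)/def2-SVP in the gas phase. For the ring opening as a whole it gives a reaction energy of 56.5 kcal/mol in electronic energy between the minima at the two ends of the path at M06-2X/def2-TZVP//B3LYP-D3(BJ)/def2-SVP in the gas phase.

That leaves the guesses, one at a time. On the height of the climb, the blind forecast of 75.0 kcal/mol for the barrier in electronic energy above the minimum at the reactant end of the path at M06-2X/def2-TZVP//B3LYP-D3(BJ)/def2-SVP in the gas phase came out 28.9 kcal/mol too low. On the new bond to H2, the blind forecast of 1.45 Å for C4-H2 at the transition state came out 0.15 Å too short, which counts as a hit. On the bond that H2 leaves, the forecast of 1.35 Å for C2-H2 came out 0.22 Å too long. On where the saddle point lies along the path, the blind forecast that the transition state would be late does not hold: this is an early transition state.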